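I start with what is drawn. One molecule is `CC(=O)/[CH:7]=[N+:2](/C)[O-:8]`. C7 carries one hydrogen and an acetyl group. C7 is doubly bonded to N2. N2 bears a methyl group and a formal positive charge. O8 sits on N2 with a formal negative charge. The other molecule is `FC(F)(F)[CH:9]=[CH2:3]`. C3 is a plain methylene end. C9 carries the trifluoromethyl group.

Now the product, `CC(=O)[C@@H:7]1[N:2](C)[O:8][C@@H:9](C(F)(F)F)[CH2:3]1`. I read its ring atom by atom: C7, N2, O8, C9, C3, and back to C7. That is a ring of five atoms as drawn. Two bonds form: C7-C3 is a new bond, and O8-C9 is a new bond. C7-N2 drops to a single bond. C3-C9 drops to a single bond. The acetyl group stays on C7 and the trifluoromethyl group stays on C9, next to the oxygen.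

At the saddle point the reacting atoms form a ring of five atoms. Its shape is endo, with the acetyl-bearing molecule s-trans. The saddle point and the minima on both sides were optimised at B3LYP-D3(BJ)/def2-SVP. Every other level is a single point on those structures.

What is open? How high is the barrier? How far does the number differ when I change the level and keep the structures?

I fix the convention before any energy: unless something else is named, an energy here is an electronic energy at B3LYP-D3(BJ)/def2-SVP in the gas phase, and a barrier is counted from the separated molecules.

I take the shifts before the barriers. I keep the name of the geometry's own level and change the basis set only. Here, in electronic energy in the gas phase, the change from B3LYP-D3(BJ)/def2-SVP to B3LYP-D3(BJ)/def2-TZVP//B3LYP-D3(BJ)/def2-SVP raises the barrier, counted from the separated molecules, by 6.2 kcal/mol. Next I go through the other names in turn. For the following one, in electronic energy in the gas phase, the change from B3LYP-D3(BJ)/def2-SVP to M06-2X/6-31G(d)//B3LYP-D3(BJ)/def2-SVP moves the barrier, counted from the separated molecules, by 0.3 kcal/mol, which counts as about the same. Then, in electronic energy in the gas phase, the change from B3LYP-D3(BJ)/def2-SVP to PBE0-D3(BJ)/def2-TZVP//B3LYP-D3(BJ)/def2-SVP raises the barrier, counted from the separated molecules, by 3.8 kcal/mol. Two levels remain. For one of them, in electronic energy in the gas phase, the change from B3LYP-D3(BJ)/def2-SVP to ωB97M-V/def2-TZVP//B3LYP-D3(BJ)/def2-SVP raises the barrier, counted from the separated molecules, by 5.1 kcal/mol. For the other, in electronic energy in the gas phase, the change from B3LYP-D3(BJ)/def2-SVP to ωB97X-D/def2-SVP//B3LYP-D3(BJ)/def2-SVP raises the barrier, counted from the separated molecules, by 1.8 kcal/mol.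

Now the barriers themselves, in that order of levels: keeping the structures of the saddle point and of the minima on both sides as B3LYP-D3(BJ)/def2-SVP gave them, the barrier in electronic energy above the separated molecules in the gas phase is 6.6 kcal/mol at B3LYP-D3(BJ)/def2-SVP, 12.8 kcal/mol at B3LYP-D3(BJ)/def2-TZVP, 7.0 kcal/mol at M06-2X/6-31G(d), 10.4 kcal/mol at PBE0-D3(BJ)/def2-TZVP, 11.7 kcal/mol at ωB97M-V/def2-TZVP and 8.5 kcal/mol at ωB97X-D/def2-SVP.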